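`O[C:5](O)=[O:4].N/[CH:8]=[CH:7]\O`

Study notes, the ring where the bonds change: at the saddle point the reacting atoms C5, O4, C8 and C7 form a ring of four atoms. Start from the drawn partners. In `O[C:5](O)=[O:4]`, C5 carries two hydroxyl groups and a double bond to O4. In `N/[CH:8]=[CH:7]\O`, C8 carries the amino group, C7 carries a hydroxyl group, and C7 and C8 share a double bond. Two bonds form, C5-C7 and O4-C8. C7-C8 drops to a single bond, and C5-O4 drops to a single bond. The drawn product, `N[C@@H:8]1[O:4][C:5](O)(O)[C@@H:7]1O`, has a four-membered ring running C5, O4, C8, C7: C5 keeps its two hydroxyl groups, C8 its amino group and C7 its hydroxyl group.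

The saddle point and the minima on both sides were optimised at B3LYP-D3(BJ)/def2-SVP. Every other level here is a single point on those geometries. So, two open questions for later me: how high is the barrier at the level of the geometries, and how far does the number differ at each of the other levels?

Convention for these notes: the level is B3LYP-D3(BJ)/def2-SVP in the gas phase and the energies are given in electronic energy, unless something else is named; a barrier is counted from the separated molecules. For this pair, the calculation arrives at a 30.3 kcal/mol barrier in electronic energy above the separated molecules at B3LYP-D3(BJ)/def2-SVP in the gas phase.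

Now the level that shares its basis set with the geometries. Here the saddle point stands at a 35.3 kcal/mol barrier in electronic energy above the separated molecules at B3LYP/def2-SVP//B3LYP-D3(BJ)/def2-SVP in the gas phase. Set against B3LYP-D3(BJ)/def2-SVP, B3LYP/def2-SVP//B3LYP-D3(BJ)/def2-SVP raises the barrier, counted from the separated molecules, by 5.0 kcal/mol, both in electronic energy in the gas phase.

Two single points remain, each with a different basis set from the geometries' level. The next one yields a 30.3 kcal/mol barrier in electronic energy above the separated molecules at M06-2X/def2-TZVP//B3LYP-D3(BJ)/def2-SVP in the gas phase. Set against B3LYP-D3(BJ)/def2-SVP, M06-2X/def2-TZVP//B3LYP-D3(BJ)/def2-SVP moves the barrier, counted from the separated molecules, by 0.0 kcal/mol, which counts as about the same, both in electronic energy in the gas phase.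

The final single point yields a 29.1 kcal/mol barrier in electronic energy above the separated molecules at ωB97M-V/def2-TZVP//B3LYP-D3(BJ)/def2-SVP in the gas phase. Set against B3LYP-D3(BJ)/def2-SVP, ωB97M-V/def2-TZVP//B3LYP-D3(BJ)/def2-SVP lowers the barrier, counted from the separated molecules, by 1.2 kcal/mol, both in electronic energy in the gas phase.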